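`O(c1c(cc(SCc2c(C)nc(-c3ccc(C(F)(F)F)cc3)s2)cc1)CC)[CH:3]F.[CH2:8]=[CH:5]C(OC)=O`

How far apart are C3 and C8 at the transition state, and what does getting there cost?

The step as drawn: `O(c1c(cc(SCc2c(C)nc(-c3ccc(C(F)(F)F)cc3)s2)cc1)CC)[CH:3]F.[CH2:8]=[CH:5]C(OC)=O>>c1c(SCc2c(nc(-c3ccc(cc3)C(F)(F)F)s2)C)ccc(O[C@H:3](F)[CH2:8][CH:5]C(=O)OC)c1CC`

The step is an attack of a carbon radical on an alkene bearing an acceptor group.

Reading the structures, note to self. C3 carries fluorine, one hydrogen and the oxygen on the benzene ring, and it has the unpaired electron as drawn. An ethyl group sits on the ring carbon next to the one bearing that oxygen. In the methyl acrylate, C8 is the methylene carbon, and C5 is the alkene carbon bonded to the ester group.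

What changes: C3-C8 forms. C8-C5 becomes single, and the unpaired electron is drawn on C5 beside the ester group. No bond breaks as drawn. C3 is a stereocentre in the product, drawn as one configuration.

Open questions: how long is the forming bond at the transition state, and how much has the alkene bond stretched there?

The transition state has C3-C8 measuring 2.33 Å at the saddle, along with C8-C5 at 1.35 Å in the transition structure. For the alkene bond, the reactant side has C8-C5 measuring 1.32 Å at the reactant end of the path. The product side shows C3-C8 at 1.53 Å at the path's end, along with C8-C5 at 1.48 Å in the path's last minimum.

Now the energies, and how high the climb is. For these, gas-phase electronic energy is meant, measured from the complex of both partners. OrbMol v2 (a neural network potential) gave geometries and energies.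

The climb comes out as a barrier of 3.8 kcal/mol. And where does the step finish? The calculation puts it at a -28.4 kcal/mol reaction energy, from start to end of the path. The start is one located arrangement of the partners, in one conformer, which need not be the lowest. The potential imitates ωB97M-V in def2-TZVPD.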